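One group changes: ethyl becomes cyanomethyl. The ethyl member starts from the sulfur compound `CCC(C)(C)S`, the cyanomethyl member from `CC(C)(S)CC#N`. Both meet `CC(C)=[O+][O-]`. I write out the cyanomethyl reaction with its labels: `C[C:2](C)=[O+:1][O-:3].CC(C)(CC#N)[SH:5]>>CC(C)(CC#N)[S:5][C:2](C)(C)[O:1][OH:3]`. The ethyl member carries the same labels on its reacting atoms.

I read the bonds off the drawing. C2-S5 forms. O3-H5 forms. S5-H5 breaks. C2-O1 drops to a single bond. S5 gains one bond and loses one. Now the group. It stands on the carbon bonded to S5, one atom removed from that reacting atom. It touches no reacting atom directly.

Two questions, then. What does this swap do to the barrier? What does each transition state look like?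

I need energies now. Unless the sentence names something else, read every energy as electronic energy at ωB97M-V/def2-TZVP on geometries from B3LYP-D3(BJ)/def2-SVP in the gas phase and every barrier as measured from the separated molecules. Going from the ethyl member to the cyanomethyl member lowers the barrier in electronic energy above the separated molecules at ωB97M-V/def2-TZVP//B3LYP-D3(BJ)/def2-SVP in the gas phase by 1.8 kcal/mol, from -1.1 kcal/mol to -2.9 kcal/mol.

On to the transition states. Bond orders are Wiberg bond orders in the IAO basis and charges are IAO charges, at B3LYP-D3(BJ)/def2-SVP. I start at S5, the reacting atom beside the group's carbon. Two of the changing bonds sit on it. How do S5-H5 and C2-S5 stand against each other? At the transition state of the cyanomethyl member, S5-H5 and C2-S5 are about equally far along.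

Then the hydrogen. H5 moves from S5 to O3. How do its two bonds compare? At the transition state of the cyanomethyl member, O3-H5 and S5-H5 are about equally far along, and at the transition state of the ethyl member, O3-H5 and S5-H5 are about equally far along.

Where on the path do the two saddle points stand? The transition state is early in both members.

I widen the view to C2, O3 and H5. The two members are about the same in the mean share of their change in bond order that the three forming and breaking bonds have made, the charge on C2, the charge on O3, the charge on H5 and the synchronicity, all at the transition state.

The charge on S5 remains to be read. The calculation places -0.19 e on S5 at the transition state of the cyanomethyl member and -0.17 e on S5 at the transition state of the ethyl member.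

Where does the step end? The reaction energy in electronic energy between the separate, relaxed molecules of the two sides at ωB97M-V/def2-TZVP//B3LYP-D3(BJ)/def2-SVP in the gas phase for the ethyl member, -38.7 kcal/mol, and that for the cyanomethyl member, -38.8 kcal/mol, are about the same.

I go back to the barrier once more. The barrier in electronic energy above the separated molecules at B3LYP-D3(BJ)/def2-SVP in the gas phase for the ethyl member, -6.7 kcal/mol, is higher than that for the cyanomethyl member, -8.7 kcal/mol.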